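`C[c:2]1[n:4][n:9][n:3](-c2cccc(-c3ccccc3)c2)[n:6]1`

A methyl group sits on C2 of the tetrazole `C[c:2]1[n:4][n:9][n:3](-c2cccc(-c3ccccc3)c2)[n:6]1`, and N3 carries a phenyl ring that bears a second phenyl ring. The tetrazole ring is five-membered. N6 lies between C2 and N3, N4 is bound to C2, N9 is bound to N3, and N4 and N9 are bound to each other. The reaction as drawn is `C[c:2]1[n:4][n:9][n:3](-c2cccc(-c3ccccc3)c2)[n:6]1>>C[C:2]#[N+:6][N-:3]c1cccc(-c2ccccc2)c1.[N:4]#[N:9]`. The step drawn here, read from left to right, is a loss of dinitrogen from a 2,5-disubstituted tetrazole to a nitrile imine. Two bonds break, C2-N4 and N3-N9. N4 and N9 leave as dinitrogen, and C2, N6 and N3 remain as the three-atom chain of the nitrile imine.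

The forecaster reasoned that a tetrazole of this type would need strong heating to give up dinitrogen. It reasoned that the aryl group on N3 would trim the barrier because the negative charge developing on N3 should spread into that ring. The forecaster expected the strong triple bond of dinitrogen to pay for the lost stabilization of the ring and for the unstable nitrile imine. It reasoned that these terms would roughly cancel and leave the step net uphill.

What follows is electronic energy at ωB97M-V/def2-TZVP on geometries from B3LYP-D3(BJ)/def2-SVP in the gas phase wherever nothing else is named, with each barrier counted from the minimum at the reactant end of the path. For the saddle point, the calculation finds a 46.7 kcal/mol barrier in electronic energy above the minimum at the reactant end of the path at ωB97M-V/def2-TZVP//B3LYP-D3(BJ)/def2-SVP in the gas phase. The blind forecast of 40.0 kcal/mol for the barrier in electronic energy above the minimum at the reactant end of the path at ωB97M-V/def2-TZVP//B3LYP-D3(BJ)/def2-SVP in the gas phase lies 6.7 kcal/mol under the calculated value.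

The first correction brings a 43.1 kcal/mol barrier in electronic energy with zero-point energy above the minimum at the reactant end of the path at ωB97M-V/def2-TZVP//B3LYP-D3(BJ)/def2-SVP in the gas phase. Next comes a 43.7 kcal/mol barrier in enthalpy above the minimum at the reactant end of the path at ωB97M-V/def2-TZVP//B3LYP-D3(BJ)/def2-SVP in the gas phase. The activation quantity that enters a rate constant is the height of the saddle point once heat and disorder at a given temperature are both counted. That quantity comes out as a 42.3 kcal/mol barrier in free energy (harmonic, 1 atm) above the minimum at the reactant end of the path at ωB97M-V/def2-TZVP//B3LYP-D3(BJ)/def2-SVP in the gas phase. A change of standard state gives a 42.3 kcal/mol barrier in free energy (harmonic, 1 M) above the minimum at the reactant end of the path at ωB97M-V/def2-TZVP//B3LYP-D3(BJ)/def2-SVP in the gas phase. A different treatment of the low modes gives a 42.5 kcal/mol barrier in free energy (low modes after Grimme, 1 atm) above the minimum at the reactant end of the path at ωB97M-V/def2-TZVP//B3LYP-D3(BJ)/def2-SVP in the gas phase. With that treatment and that standard state, the result is a 42.5 kcal/mol barrier in free energy (low modes after Grimme, 1 M) above the minimum at the reactant end of the path at ωB97M-V/def2-TZVP//B3LYP-D3(BJ)/def2-SVP in the gas phase.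

The same structures can also be passed to other functionals: on the geometries optimised at B3LYP-D3(BJ)/def2-SVP, the saddle point's and those of the minima on both sides, the barrier in electronic energy above the minimum at the reactant end of the path in the gas phase comes to 39.2 kcal/mol at B3LYP-D3(BJ)/def2-SVP, 44.9 kcal/mol at M06-2X/6-311+G(d,p), 47.6 kcal/mol at PBE0-D3(BJ)/def2-SVP, 46.9 kcal/mol at ωB97X-D/def2-TZVP and 46.7 kcal/mol at ωB97M-V/def2-TZVP. Each shift is counted from the level of the geometries. Going from B3LYP-D3(BJ)/def2-SVP to M06-2X/6-311+G(d,p)//B3LYP-D3(BJ)/def2-SVP, in electronic energy in the gas phase, raises the barrier, counted from the minimum at the reactant end of the path, by 5.7 kcal/mol. In the same way, going from B3LYP-D3(BJ)/def2-SVP to PBE0-D3(BJ)/def2-SVP//B3LYP-D3(BJ)/def2-SVP, in electronic energy in the gas phase, raises the barrier, counted from the minimum at the reactant end of the path, by 8.4 kcal/mol. Likewise, going from B3LYP-D3(BJ)/def2-SVP to ωB97X-D/def2-TZVP//B3LYP-D3(BJ)/def2-SVP, in electronic energy in the gas phase, raises the barrier, counted from the minimum at the reactant end of the path, by 7.7 kcal/mol.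

The path ends with a reaction energy of 18.3 kcal/mol in electronic energy between the minima at the two ends of the path at B3LYP-D3(BJ)/def2-SVP in the gas phase. The step carries a reaction energy of 20.1 kcal/mol in electronic energy between the minima at the two ends of the path at ωB97M-V/def2-TZVP//B3LYP-D3(BJ)/def2-SVP in the gas phase. The blind forecast of 15.0 kcal/mol for the reaction energy in electronic energy between the minima at the two ends of the path at ωB97M-V/def2-TZVP//B3LYP-D3(BJ)/def2-SVP in the gas phase lies 5.1 kcal/mol under the calculated value.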